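`c1ccc(O[C@H:1]([CH2:5][CH:3]=[CH2:4])[CH:6]=[CH2:9])cc1>>c1ccc(O/[CH:1]=[CH:6]/[CH2:9][CH2:4][CH:3]=[CH2:5])cc1`

`CCO[C@@H:1]([CH2:5][CH:3]=[CH2:4])[CH:6]=[CH2:9]>>CCO/[CH:1]=[CH:6]/[CH2:9][CH2:4][CH:3]=[CH2:5]`

The two reactions shown share their class: either one, taken from left to right as drawn, is a Cope rearrangement.

The phenoxy member and the ethoxy member share six labelled carbons, C1, C3, C4, C5, C6 and C9, and the same bond changes happen among them. Left-hand side, each member: an open-chain diene. C1 carries one hydrogen, the oxygen of the varied group, and two arms. One arm is C6, double-bonded to the terminal C9. The other is C5, a methylene bonded to C3, and C3 is double-bonded to the terminal C4. Right-hand side, each member: one unbranched chain, with the oxygen on C1, then C6, C9, C4, C3 and C5 in that order. The right-hand side has a new bond, C4-C9, and the C5-C1 bond is gone. C1-C6 rises to a double bond, and so does C3-C5. C6-C9 drops to a single bond, and so does C4-C3. The one changed group is the one on C1: the phenoxy member has a benzene ring bonded to the oxygen, the ethoxy member an ethyl group. On the left-hand side, the group stands directly on the carbon of the C5-C1 bond that breaks. On the right-hand side, it stands directly on C1, one end of the C1-C6 double bond.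

Reactants and products keep their gas-phase structures, and the solvent model is applied to these in a single-point calculation; one definition serves both members: right-hand side less left-hand side, taken between the reactant and the product, each at its lowest located minimum; lower means more negative or less positive, and a lower member is named only where the two differ by more than 1.0 kcal/mol; only the medium changes; the reaction energies stay electronic and at B3LYP-D3(BJ)/def2-SVP.

The phenoxy member has a reaction energy of -2.4 kcal/mol in the gas phase, the ethoxy member one of -4.4 kcal/mol: the ethoxy member is lower in reaction energy by 2.0 kcal/mol.

The reaction energies in a conductor-like polarizable continuum model of acetonitrile are -2.1 kcal/mol (the phenoxy member) and -4.4 kcal/mol (the ethoxy member); the ethoxy member's reaction energy is the lower of the two, by 2.3 kcal/mol.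

The difference, the ethoxy member's reaction energy less the phenoxy member's, is itself a reaction energy: that of a formal exchange, the ethoxy member's reaction run forwards and the phenoxy member's run backwards.

The shifts from the gas phase to the conductor-like model of acetonitrile are +0.3 kcal/mol (the phenoxy member) and 0.0 kcal/mol (the ethoxy member); the difference was -2.0 kcal/mol and becomes -2.3 kcal/mol: a change of 0.3 kcal/mol.

In this class, where 218 pairs of 172 reactions are counted, the median sizes are 0.3 kcal/mol for the shift of a reaction energy and 0.3 kcal/mol for the change of a difference; in eight pairs out of ten the change stays at 0.7 kcal/mol or less; a lower member is named in the gas phase in 157 pairs; in the conductor-like model of acetonitrile that member stays lower in 147, gives way in none, and the call is too close in 10; that count includes this pair.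

On a further pair from this class, the difference in the gas phase is kept as the estimate in the conductor-like model of acetonitrile, with 0.7 kcal/mol either way covering eight cases out of ten; the ranking is kept in 147 of 157 ranked pairs; in this class one reaction energy alone shifts no more than a difference changes: 0.3 kcal/mol against 0.3 kcal/mol in the median; what is measured is the change of medium, not the error of the continuum model.

In this pair the difference changes by 0.3 kcal/mol, within the rule's 0.7 kcal/mol; the ethoxy member stays the lower member, in the gas phase and in the conductor-like model of acetonitrile.

How often such an estimate holds was counted on some computed cases of the class; for further cases it may hold less often.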